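In `C[C:9](C)=[S+:5][O-:8].CC(C)C[C:2]#[CH:6]>>CC(C)C[C:2]1=[CH:6][O:8][S:5][C:9]1(C)C`, two bonds have to be made, C9-C2 and O8-C6. Nothing in the drawing breaks outright: C9-S5 drops to a single bond, and C2-C6 goes from a triple bond to a double bond. In the reactant, S5 carries a formal positive charge and O8 a formal negative one; both are neutral in the product, where C2, C6, O8, S5 and C9 stand in a ring of five atoms. The step drawn here, read from left to right, is a 1,3-dipolar cycloaddition of a sulfine (a thiocarbonyl oxide) to an alkyne.

Two questions are open. How high is the barrier to this step? And how far does that figure depend on what is meant by the word barrier?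

A convention comes first: what follows is electronic energy at ωB97M-V/def2-TZVP on geometries from B3LYP-D3(BJ)/def2-SVP in the gas phase wherever nothing else is named, with each barrier counted from the separated molecules. The saddle point presents a barrier of 25.8 kcal/mol in electronic energy above the separated molecules at ωB97M-V/def2-TZVP//B3LYP-D3(BJ)/def2-SVP in the gas phase. Everything below concerns this one saddle point; what changes from sentence to sentence is the way its height is counted.

Start with the kinds of energy. With the zero-point term included, the saddle point carries a barrier of 26.9 kcal/mol in electronic energy with zero-point energy above the separated molecules at ωB97M-V/def2-TZVP//B3LYP-D3(BJ)/def2-SVP in the gas phase. The same move can be traced on the level of the geometries, where going from electronic energy to electronic energy with zero-point energy at B3LYP-D3(BJ)/def2-SVP in the gas phase raises the barrier, counted from the separated molecules, by 1.1 kcal/mol. Enthalpy gives a barrier of 26.3 kcal/mol in enthalpy above the separated molecules at ωB97M-V/def2-TZVP//B3LYP-D3(BJ)/def2-SVP in the gas phase. For enthalpy the matching statement is that going from electronic energy to enthalpy at B3LYP-D3(BJ)/def2-SVP in the gas phase moves the barrier, counted from the separated molecules, by 0.5 kcal/mol, which counts as about the same.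

Harmonic free energy comes next, with a barrier of 39.9 kcal/mol in free energy (harmonic, 1 atm) above the separated molecules at ωB97M-V/def2-TZVP//B3LYP-D3(BJ)/def2-SVP in the gas phase. On the level of the geometries, going from electronic energy to free energy (harmonic, 1 atm) at B3LYP-D3(BJ)/def2-SVP in the gas phase raises the barrier, counted from the separated molecules, by 14.1 kcal/mol. The treatment of low modes after Grimme places the entropy of each vibration between that of a harmonic oscillator and that of a free rotor, the closer to the rotor the softer the vibration, while zero-point energy and enthalpy stay harmonic. That treatment yields a barrier of 40.6 kcal/mol in free energy (low modes after Grimme, 1 atm) above the separated molecules at ωB97M-V/def2-TZVP//B3LYP-D3(BJ)/def2-SVP in the gas phase. Its counterpart on the level of the geometries is that going from electronic energy to free energy (low modes after Grimme, 1 atm) at B3LYP-D3(BJ)/def2-SVP in the gas phase raises the barrier, counted from the separated molecules, by 14.8 kcal/mol.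

The standard state is the last thing varied among the kinds of energy. With harmonic vibrations, the change of standard state gives a barrier of 38.0 kcal/mol in free energy (harmonic, 1 M) above the separated molecules at ωB97M-V/def2-TZVP//B3LYP-D3(BJ)/def2-SVP in the gas phase. With the low modes after Grimme, it gives a barrier of 38.7 kcal/mol in free energy (low modes after Grimme, 1 M) above the separated molecules at ωB97M-V/def2-TZVP//B3LYP-D3(BJ)/def2-SVP in the gas phase.

The level of theory is the other thing varied here, on geometries that stay the same. With the saddle point and the minima on both sides kept as optimised at B3LYP-D3(BJ)/def2-SVP, the barrier in electronic energy above the separated molecules in the gas phase comes to 15.9 kcal/mol at B3LYP-D3(BJ)/def2-SVP, 20.8 kcal/mol at M06-2X/6-311+G(d,p), 26.5 kcal/mol at M06-2X/def2-TZVP, 22.9 kcal/mol at PBE0-D3(BJ)/def2-TZVP and 25.8 kcal/mol at ωB97M-V/def2-TZVP. Taken one at a time, set against B3LYP-D3(BJ)/def2-SVP, M06-2X/6-311+G(d,p)//B3LYP-D3(BJ)/def2-SVP raises the barrier, counted from the separated molecules, by 4.9 kcal/mol, both in electronic energy in the gas phase. The second entry of this kind is that set against B3LYP-D3(BJ)/def2-SVP, M06-2X/def2-TZVP//B3LYP-D3(BJ)/def2-SVP raises the barrier, counted from the separated molecules, by 10.6 kcal/mol, both in electronic energy in the gas phase. The third is that set against B3LYP-D3(BJ)/def2-SVP, PBE0-D3(BJ)/def2-TZVP//B3LYP-D3(BJ)/def2-SVP raises the barrier, counted from the separated molecules, by 7.0 kcal/mol, both in electronic energy in the gas phase.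

Where does the step lead? It closes the ring of `CC(C)CC1=COSC1(C)C`. The calculation finds a reaction energy in electronic energy between the minima at the two ends of the path at B3LYP-D3(BJ)/def2-SVP in the gas phase that comes to -48.8 kcal/mol. The step has a reaction energy in electronic energy between the minima at the two ends of the path at ωB97M-V/def2-TZVP//B3LYP-D3(BJ)/def2-SVP in the gas phase that comes to -40.2 kcal/mol.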